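What sits on the reacting atoms of this step, and which bonds does it make?

Start with the groups on the reacting atoms, and read them from the drawing: `[CH:6]#[N+:1][NH-:7].COC(=O)O[CH:4]=[CH2:9]>>COC(=O)O[C@@H:4]1[CH:6]=[N:1][NH:7][CH2:9]1`.

The step drawn here, read from left to right, is a 1,3-dipolar cycloaddition of a nitrile imine to an alkene.

The nitrile imine `[CH:6]#[N+:1][NH-:7]` bears a single hydrogen on each end, one on C6 and one on N7. C6 is joined to N1 by a triple bond; N1 carries the formal plus charge and N7 the formal minus charge. The alkene `[CH2:9]=[CH:4]OC(=O)OC` is methyl vinyl carbonate. C4 carries one hydrogen and an oxygen of the carbonate group, whose other single-bonded oxygen carries a methyl group. C9 is a methylene end with two hydrogens.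

On the right stands one molecule, `COC(=O)O[C@@H:4]1[CH:6]=[N:1][NH:7][CH2:9]1`: a five-membered ring of C4, C6, N1, N7 and C9, with no formal charges. Two bonds are new, C6-C4 and N7-C9. C4-C9 drops to a single bond, and C6-N1, drawn triple on the left, is drawn double on the right. No pair of atoms bonded on the left is parted on the right. In the product C4 is a stereocentre, drawn as one of its two mirror forms.

Electronic energies in the gas phase are used throughout; both levels are run on one set of geometries, from B3LYP-D3(BJ)/def2-SVP; each reaction energy is taken between the separate, relaxed molecules of the two sides.

At B3LYP-D3(BJ)/def2-SVP this step's reaction energy is -61.3 kcal/mol; at B3LYP-D3(BJ)/def2-TZVP it is -56.0 kcal/mol; that is a shift of +5.3 kcal/mol.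

Within the class, over 323 counted steps, the same change of level shifts the reaction energy by +6.8 kcal/mol in the median, by +5.8 kcal/mol to +9.1 kcal/mol in eight of ten; this step, one of those counted, lies under that span.

For a further step in this class, add 6.8 kcal/mol to the value at B3LYP-D3(BJ)/def2-SVP, and the result estimates that step's reaction energy at B3LYP-D3(BJ)/def2-TZVP; 2.3 kcal/mol is the margin, that span's farthest reach from its median; what the margin covers is the shift's spread among the counted steps, not the error of either level.

Applied to this step, the rule turns -61.3 kcal/mol into -54.5 kcal/mol (plus 6.8 kcal/mol); at B3LYP-D3(BJ)/def2-TZVP the calculation gives -56.0 kcal/mol, a gap of 1.5 kcal/mol, inside the margin; a step beyond the span's end nearer the median can still lie inside the margin, which is the span's longer side. With the geometries unchanged, a better level, ωB97M-V/def2-TZVP, gives this step a reaction energy of -66.9 kcal/mol.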